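Put yourselves in the forecaster's seat. It could see the structures, the bonds that change, the level of theory, the medium and the question asked, but it saw no number of the calculation. You get the same view: `c12c(nc([nH]1)C[N:3](C)[C@H]1c3ncccc3CCC1)cccc2CN.C(=C)[CH2:5][Br:9]>>C=C[CH2:5][N@@+:3](C)(Cc1nc2cccc(CN)c2[nH]1)[C@@H]1CCCc2cccnc21.[Br-:9]`. What happens here is an SN2 attack on an alkyl halide by a tertiary amine.

Now read the left side with me. N3 bears a methyl group, a methylene linked to a benzimidazole, and a carbon of a saturated ring. C5 is the methylene of the allyl bromide, bonded to Br9. On the right, N3-C5 forms and C5-Br9 breaks, giving a cation and a bromide.

What can you reason from that alone? The forecaster pictured N3 attacking C5 from behind. It reasoned that two neutral partners would develop strong charge separation at the saddle point. It argued that nothing external would stabilise that charge.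

What might help? The forecaster thought overlap with the vinyl group should lower the barrier. It judged bromide a good leaving group with a weak bond to carbon. It also thought the benzimidazole proton might help the departing bromide. It reasoned that the same contact might help the partners before reaction too, which would reduce the net gain.

And what might hurt? The forecaster reasoned that the three groups on N3 would impede the attack and raise the barrier. It expected those groups to keep N3-C5 somewhat long. The forecaster concluded that C5-Br9 would be clearly stretched at the transition state. It weighed these effects and expected a single figure for the barrier.

Now for the numbers. The neural network potential OrbMol v2 gave structures and energies. The measure is gas-phase electronic energy, from the complex of both partners, unless noted.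

How high is the climb? The reacting pair faces a 24.7 kcal/mol barrier. The blind guess of 18.0 kcal/mol for the barrier turned out 6.7 kcal/mol too low. The path was followed from a single starting conformer.

Next, what do the two bonds look like? GFN2-xTB yielded the Wiberg bond orders and the charges. The optimised structure has N3-C5 with a bond order of 0.32 in the transition structure and C5-Br9 with a bond order of 0.46.

And the distances? You find N3-C5 of length 2.06 Å in the transition structure in the computed geometry. The guess of 2.12 Å for N3-C5 came out 0.06 Å too long. For scale, the calculation yields N3-C5 at 1.52 Å at the end of the path.

Now look at the bromine side, where you find C5-Br9 of length 1.96 Å at the start of the path and C5-Br9 at 2.55 Å at the saddle. For the breaking bond, the guess of 2.48 Å for C5-Br9 ended up 0.07 Å too short. The potential aims to copy ωB97M-V in def2-TZVPD.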